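What do the two sides of the step `C1CC1[N+:5](=[CH2:3])[O-:4].C[C:6](C(F)F)=[O:1]>>C[C@@:6]1(C(F)F)[O:4][N:5](C2CC2)[CH2:3][O:1]1` show, and where does this step stand in its class? The nitrone `[CH2:3]=[N+:5]([O-:4])C1CC1` carries a cyclopropyl group on N5, and N5 stands between the methylene end C3 and the oxygen O4. The ketone `C[C:6](=[O:1])C(F)F` carries a methyl group and a difluoromethyl group on its carbonyl carbon C6, whose oxygen is O1. The step drawn here, read from left to right, is a 1,3-dipolar cycloaddition of a nitrone to a carbonyl group. In the nitrone, N5 bears a formal positive charge and O4 a formal negative charge. The right side is a single molecule, `C[C@:6]1(C(F)F)[O:1][CH2:3][N:5](C2CC2)[O:4]1`, with a ring of five atoms that runs C6, O4, N5, C3, O1 and closes back to C6. Two bonds form: C3-O1 joins the methylene end of the nitrone to the ketone's oxygen, and O4-C6 joins the nitrone's oxygen to the ketone's carbonyl carbon. The double bond C3-N5 drops to a single bond, and the double bond O1-C6 drops to a single bond. N5 and O4 carry no formal charge in the product. There, C6 bears O1, O4, the methyl group and the difluoromethyl group, four different substituents, and the drawing gives it one configuration. By reaction energy is meant the difference between the separate, relaxed molecules of the two sides; the energies are electronic, in the gas phase; one set of geometries, optimised at B3LYP-D3(BJ)/def2-SVP, serves both levels. This step's reaction energy is -20.6 kcal/mol at B3LYP-D3(BJ)/def2-SVP and -13.6 kcal/mol at B3LYP-D3(BJ)/def2-TZVP: a shift of +7.0 kcal/mol. Over 36 counted steps of this class, the shift has a median of +7.9 kcal/mol, eight of ten from +5.9 kcal/mol to +9.0 kcal/mol; this step, one of those counted, lies inside that span. With a further step of this class in hand, its reaction energy at B3LYP-D3(BJ)/def2-SVP plus 7.9 kcal/mol stands for the one at B3LYP-D3(BJ)/def2-TZVP, allowing 2.0 kcal/mol, that span's farthest reach from its median; such a margin covers the move from one level to the other and says nothing of the error left at the second. For this step the rule yields -20.6 kcal/mol plus 7.9 kcal/mol, that is -12.7 kcal/mol; the calculation at B3LYP-D3(BJ)/def2-TZVP has -13.6 kcal/mol, 0.9 kcal/mol away, inside the margin. On the same geometries the more reliable ωB97M-V/def2-TZVP gives this step a reaction energy of -24.8 kcal/mol.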